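Let's start with what the forecaster had on the board: the structures, the bonds that change, the level and the medium, and no number from the calculation. We draw the same thing: `Fc1c(F)c(F)c([C:2]([CH:8]=[C:10]=[O:7])=[O:6])c(F)c1F.C[C:5]#[CH:3]>>C[c:5]1[o:6][c:2](-c2c(F)c(F)c(F)c(F)c2F)[cH:8][c:10](=[O:7])[cH:3]1`. The step drawn here, read from left to right, is a [4+2] cycloaddition of an alpha-oxoketene with an alkyne to a 4H-pyran-4-one. Partner A is `[O:7]=[C:10]=[CH:8][C:2](=[O:6])c1c(F)c(F)c(F)c(F)c1F`, which bears C2, O6, O7, C8 and C10, and partner B is `[CH:3]#[C:5]C`, which bears C3 and C5.

Reading the drawing, two bonds form, C10-C3 and O6-C5. The drawn product carries a six-membered ring with a methyl group and a pentafluorophenyl group on it. C10 keeps O7 as the ring ketone, the pentafluorophenyl group stays on C2, and the methyl group stays on C5.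

The forecaster reasoned that the ketene carbon C10 would be the electrophilic site of partner A, with the pentafluorophenyl group on C2 sharpening it. The forecaster expected the methyl group on C5 to make C3 the attacking end of partner B and to leave positive character on C5 for O6 to capture. From that one would expect a transition state with C10-C3 the tighter contact and O6-C5 clearly the looser one. The step should also run strongly downhill, and that would push the transition state early. The forecaster judged that a plain alkyne would be a sluggish partner and that joining two molecules would carry an entropic cost. It reasoned that the reactive ketene and its aryl group would pull the electronic part of the barrier the other way. The forecaster concluded that the free energy of activation should settle between those two pulls.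

Now we open the calculation and look at the transition state, which has a single imaginary frequency of 408i cm-1. Take the C10-C3 contact: the optimised structure has C10-C3 at 1.96 Å at the transition state. The forecast of 2.05 Å for C10-C3 came out 0.09 Å too long, which counts as a hit. Across the ring, the calculation places O6-C5 at 2.38 Å. The forecast of 2.65 Å for O6-C5 came out 0.27 Å too long. The product end gives us the scale, with C10-C3 at 1.47 Å at the product end of the path and O6-C5 at 1.36 Å.

How far have the bonds come? The bond orders are of Wiberg's kind, in the IAO basis and the charges are IAO charges, at B3LYP-D3(BJ)/def2-SVP. The transition state carries C10-C3 with a bond order of 0.41 at the transition state and O6-C5 with a bond order of 0.10. C10-C3 stands at 38% of its change in bond order, and O6-C5 stands at 10% of its change in bond order. The two forming bonds have made 24% of their change in bond order on average. The blind forecast that the transition state would be early holds: this is an early transition state. On sequence, along the path C10-C3 changes before O6-C5, and along the path the bonds change in one stage. C10-C3 makes up 84% of the stretching of the two forming bonds in the imaginary mode.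

Turning to the flow of charge, partner B has given up 0.25 e of charge at the transition state, and partner A has taken up 0.25 e of charge at the transition state. Among the frontier orbitals, the gap from the HOMO of partner B to the LUMO of partner A at B3LYP-D3(BJ)/def2-SVP, 5.0 eV, is smaller than the gap from the HOMO of partner A to the LUMO of partner B at B3LYP-D3(BJ)/def2-SVP, 8.8 eV.

Energies come next on the board. What follows is free energy (low modes after Grimme, 1 M) at PBE0-D3(BJ)/def2-TZVP on geometries from B3LYP-D3(BJ)/def2-SVP in the gas phase wherever nothing else is named, with each barrier counted from the separated molecules. Bending the two molecules into shape has its price: the electronic distortion energy of partner A at B3LYP-D3(BJ)/def2-SVP in the gas phase, 19.7 kcal/mol, is larger than that of partner B, 8.8 kcal/mol. Against that price stands an electronic interaction energy of -17.5 kcal/mol between the two distorted partners at the transition state at B3LYP-D3(BJ)/def2-SVP in the gas phase. The whole step comes to a reaction energy of -49.4 kcal/mol in free energy (low modes after Grimme, 1 M) between the separate, relaxed molecules of the two sides at PBE0-D3(BJ)/def2-TZVP//B3LYP-D3(BJ)/def2-SVP in the gas phase. Now the climb itself, where the calculation starts with a barrier in electronic energy above the separated molecules at B3LYP-D3(BJ)/def2-SVP in the gas phase that comes to 10.9 kcal/mol. Our final figure is a barrier in free energy (low modes after Grimme, 1 M) above the separated molecules at PBE0-D3(BJ)/def2-TZVP//B3LYP-D3(BJ)/def2-SVP in the gas phase that comes to 23.0 kcal/mol. The blind forecast of 26.0 kcal/mol for the barrier in free energy (low modes after Grimme, 1 M) above the separated molecules at PBE0-D3(BJ)/def2-TZVP//B3LYP-D3(BJ)/def2-SVP in the gas phase came out 3.0 kcal/mol too high. For steps of this kind the more reliable ωB97M-V/def2-TZVP puts the reaction energy about 7 kcal/mol higher than PBE0-D3(BJ)/def2-TZVP does, which would make it about -42 kcal/mol in free energy for this step. For steps of this kind ωB97M-V/def2-TZVP puts the barrier about 5 kcal/mol higher than PBE0-D3(BJ)/def2-TZVP does.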